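How high is the barrier when the two rings of this compound pass each other through the plane? The compound is this one: `CC(c1n2c[c:5]([c:4]([c:9]([F:8])c2nn1)-[c:3]1[c:6]([CH3:7])ccc(C(=O)NC2CC2)[cH:1]1)[F:2])(C)C`. No bond forms or breaks: this is a turn about the bond between two aromatic rings, by way of the flat form. The bond in question is C3-C4, which joins a benzene ring to a fused bicyclic ring. The coordinates and energies were produced by the neural network potential OrbMol v2. The cyclopropyl amide and the tert-butyl group sit at the far edges of their rings, away from that bond. Around C3-C4, C6 bears a methyl group, C1 bears a hydrogen, C5 bears a fluorine and C9 bears a fluorine.

The forecaster, given only the drawing and the motion, found all but one of the flanking positions occupied and set the amide and the tert-butyl group aside as spectators. It took methyl against fluorine as the main clash at the start, with hydrogen against the other fluorine adding a smaller one, and judged conjugation across the bond too weak to bring the rings into a plane. In the flat form it had the methyl group on C6 squeezing past the fluorine on C9 while H1 passed the fluorine on C5, a contact it thought cheap and perhaps faintly attractive. The contact between methyl and fluorine, it reasoned, dominated the barrier, and fluorine was small enough to make that passage much cheaper than methyl passing methyl or chlorine. It looked for relief in bending of the exocyclic bonds in plane, a stretched C3-C4, gentle puckering of both rings, and a rotated methyl group with H7 staggered away from the fluorine. Regained conjugation, it judged, offset little of the strain, and on those grounds it committed to its figure.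

The potential approximates ωB97M-V/def2-TZVPD. The path runs from the starting form across the saddle point to an end form drawn alike. Gas-phase electronic energy is meant, counted from the starting form. The calculated passage carries a barrier of 20.7 kcal/mol. The barrier rests on a single initial conformer. The end minus the start is 0.1 kcal/mol, too little to call one the lower. Set against the forecast, the calculated figure gives the first verdict. On the barrier the forecaster said 13.0 kcal/mol, which is 7.7 kcal/mol too low.

The second verdict concerns the geometry at the start. Before the turn the angle between the two ring planes is about 60°, at the transition state 1°, after the turn about 65°. For the twist at the start the guess, 60°, equals what was computed. At the transition state C6 faces C9 and C1 faces C5. At the saddle point the dihedral angle C6-C3-C4-C5 comes to 179°. H7 belongs to the methyl group on C6, and F8 is bonded to C9. At the saddle point, where C6 meets C9, H7···F8 is down to 2.22 Å. On the edge where C1 faces C5, the closest contact at the transition state is H1···F2 at 1.86 Å. The bond that carries the turn and the angle beside it complete the picture. C3-C4 moves from 1.49 Å before the turn to 1.52 Å at the transition state and to 1.49 Å after the turn. At the transition state the angle C3-C4-C9 comes to 127°; it is 123° before the turn and 123° after the turn. These figures belong to a path with a definite boundary. Only this passage was computed, not the one that brings C6 past C5.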